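Which groups sit on the reacting atoms of `C=C[N:2]=[N+:5]=[N-:8].COC(C[C:3]#[CH:4])OC>>C=C[n:2]1[n:5][n:8][c:3](CC(OC)OC)[cH:4]1`? N2 carries a vinyl group and N8 is the open end of the chain of three nitrogens. C4 bears the hydrogen of the triple bond, and C3 carries a methylene group leading to an acetal carbon with two methoxy groups. Two bonds form, N2-C4 and N8-C3. The product holds a five-membered ring of three nitrogens and two carbons.

The step drawn here, read from left to right, is a 1,3-dipolar cycloaddition of an azide to an alkyne.

How high should the climb be? The forecaster reasoned that neither partner would be strongly activated. It thought the vinyl group would do little for the azide. The forecaster judged the acetal chain to act as a plain alkyl group. The frontier orbital gap should stay large with no catalyst present. Bending the azide and losing both linear geometries should cost energy.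

How much energy should the step release? The forecaster expected a strongly favourable reaction, with two pi bonds traded for two sigma bonds and the high-energy azide unit consumed.

What is the barrier, then? Energies are given in electronic energy at ωB97M-V/def2-TZVP//B3LYP-D3(BJ)/def2-SVP in the gas phase and a barrier is counted from the separated molecules, unless something else is named. The calculation finds a 20.5 kcal/mol barrier in electronic energy above the separated molecules at ωB97M-V/def2-TZVP//B3LYP-D3(BJ)/def2-SVP in the gas phase. The blind forecast of 25.0 kcal/mol for the barrier in electronic energy above the separated molecules at ωB97M-V/def2-TZVP//B3LYP-D3(BJ)/def2-SVP in the gas phase turned out 4.5 kcal/mol too high.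

What becomes of that number in other kinds of energy? Zero-point energy comes in with a 21.0 kcal/mol barrier in electronic energy with zero-point energy above the separated molecules at ωB97M-V/def2-TZVP//B3LYP-D3(BJ)/def2-SVP in the gas phase. Next stands a 20.8 kcal/mol barrier in enthalpy above the separated molecules at ωB97M-V/def2-TZVP//B3LYP-D3(BJ)/def2-SVP in the gas phase. Free energy brings a 32.0 kcal/mol barrier in free energy (harmonic, 1 atm) above the separated molecules at ωB97M-V/def2-TZVP//B3LYP-D3(BJ)/def2-SVP in the gas phase.

The treatment of low modes after Grimme places each vibration's entropy between that of a harmonic oscillator and that of a free rotor, the closer to the rotor the softer the vibration, while zero-point energy and enthalpy stay harmonic. It gives a 33.7 kcal/mol barrier in free energy (low modes after Grimme, 1 atm) above the separated molecules at ωB97M-V/def2-TZVP//B3LYP-D3(BJ)/def2-SVP in the gas phase. With the other standard state, the harmonic treatment gives a 30.1 kcal/mol barrier in free energy (harmonic, 1 M) above the separated molecules at ωB97M-V/def2-TZVP//B3LYP-D3(BJ)/def2-SVP in the gas phase. The same standard state with the soft vibrations so treated gives a 31.8 kcal/mol barrier in free energy (low modes after Grimme, 1 M) above the separated molecules at ωB97M-V/def2-TZVP//B3LYP-D3(BJ)/def2-SVP in the gas phase.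

And on the same geometries, what do other levels give? The barrier in electronic energy above the separated molecules in the gas phase, always with the saddle point and the minima on both sides as optimised at B3LYP-D3(BJ)/def2-SVP, comes to 14.3 kcal/mol at B3LYP-D3(BJ)/def2-SVP, 18.0 kcal/mol at B3LYP/6-31G(d), 13.2 kcal/mol at B3LYP-D3(BJ)/6-31G(d), 18.6 kcal/mol at ωB97X-D/def2-SVP and 20.5 kcal/mol at ωB97M-V/def2-TZVP. In one comparison, going from B3LYP-D3(BJ)/def2-SVP to B3LYP/6-31G(d)//B3LYP-D3(BJ)/def2-SVP, in electronic energy in the gas phase, raises the barrier, counted from the separated molecules, by 3.7 kcal/mol. In a second, going from B3LYP-D3(BJ)/def2-SVP to B3LYP-D3(BJ)/6-31G(d)//B3LYP-D3(BJ)/def2-SVP, in electronic energy in the gas phase, lowers the barrier, counted from the separated molecules, by 1.1 kcal/mol. In a third, going from B3LYP-D3(BJ)/def2-SVP to ωB97X-D/def2-SVP//B3LYP-D3(BJ)/def2-SVP, in electronic energy in the gas phase, raises the barrier, counted from the separated molecules, by 4.3 kcal/mol.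

Where does the step lead? The step has a reaction energy of -70.3 kcal/mol in electronic energy between the minima at the two ends of the path at ωB97M-V/def2-TZVP//B3LYP-D3(BJ)/def2-SVP in the gas phase. It also has a reaction energy of -69.0 kcal/mol in electronic energy between the minima at the two ends of the path at B3LYP-D3(BJ)/def2-SVP in the gas phase. It further has a reaction energy of -73.4 kcal/mol in electronic energy between the separate, relaxed molecules of the two sides at ωB97M-V/def2-TZVP//B3LYP-D3(BJ)/def2-SVP in the gas phase. The blind forecast of -62.0 kcal/mol for the reaction energy in electronic energy between the separate, relaxed molecules of the two sides at ωB97M-V/def2-TZVP//B3LYP-D3(BJ)/def2-SVP in the gas phase turned out 11.4 kcal/mol too high.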